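Bonds to deal with in `Fc1cc(F)cc([C@@H:6]([CH:4]=[CH2:1])[S:9][C:2]#[N:8])c1>>Fc1cc(F)cc(/[CH:6]=[CH:4]\[CH2:1][N:8]=[C:2]=[S:9])c1`: N8-C1 forms and S9-C6 breaks. As drawn, from left to right, this step is a [3,3]-sigmatropic rearrangement of an allylic cyanate or thiocyanate to an isocyanate or isothiocyanate.

Left side: the reactant `[CH2:1]=[CH:4][C@@H:6]([S:9][C:2]#[N:8])c1cc(F)cc(F)c1` is an allylic thiocyanate. C6 is a stereocentre carrying one hydrogen, S9, a vinyl group made of C4 and C1, and a phenyl ring with two fluorines, each meta to C6. C1 is the terminal methylene of that vinyl group. The other neighbour of S9 is C2, and C2 is triple-bonded to N8, which makes this a cyano group on sulfur with a terminal nitrogen.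

Right side: the product `Fc1cc(F)cc(/[CH:6]=[CH:4]\[CH2:1][N:8]=[C:2]=[S:9])c1` is an allylic isothiocyanate. C1 is a methylene bonded to C4 and N8, and S9 is the terminal atom of the chain. C6-C4 rises to a double bond and C4-C1 drops to a single bond. C2-S9 rises to a double bond, while N8-C2, triple on the left, is double on the right. C6 carries the ring and one hydrogen, and is no stereocentre on this side. The drawing puts the ring and C1 cis across the new alkene. The reacting atoms C1, C4, C6, S9, C2 and N8 form a ring of six at the transition state.

Electronic energies in the gas phase are used throughout; a reaction energy is the difference between the reactant and the product, each at its lowest located minimum; the geometries come from B3LYP-D3(BJ)/def2-SVP and stay the same at both levels. At B3LYP-D3(BJ)/def2-SVP this step's reaction energy is -15.2 kcal/mol; at ωB97M-V/def2-TZVP it is -6.5 kcal/mol; that is a shift of +8.7 kcal/mol. Within the class, over 378 counted steps, the median shift is +5.6 kcal/mol, with eight of ten between +2.3 kcal/mol and +8.8 kcal/mol; among those counted, this step lies inside that span. As to a further step of the class, the class's rule gives that step's reaction energy at ωB97M-V/def2-TZVP as the one at B3LYP-D3(BJ)/def2-SVP plus 5.6 kcal/mol, with a margin of 3.3 kcal/mol, as far as that span reaches from the median; what the margin covers is the shift's spread among the counted steps, not the error of either level. Applied to this step, the rule turns -15.2 kcal/mol into -9.6 kcal/mol (plus 5.6 kcal/mol); the value computed at ωB97M-V/def2-TZVP is -6.5 kcal/mol, a gap of 3.1 kcal/mol, inside the margin.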